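The step `O=C1CC[N+:3](=[CH2:2])[N-:8]1.C/[CH:7]=[CH:1]\CC#N>>C[C@H:7]1[N:8]2C(=O)CC[N:3]2[CH2:2][C@H:1]1CC#N` has to make two bonds, C2-C1 and N8-C7. Nothing is broken outright: C2-N3 drops to a single bond, and C1-C7 drops to a single bond. As drawn, from left to right, this step is a 1,3-dipolar cycloaddition of an azomethine imine to an alkene.

One reactant, `[CH2:2]=[N+:3]1CCC(=O)[N-:8]1`, is a five-membered ring of a carbonyl carbon, two methylene groups and the adjacent nitrogens N3 and N8. N3 carries the formal positive charge and the exocyclic methylene end C2, while N8 carries the formal negative charge. The other reactant, `C/[CH:7]=[CH:1]\CC#N`, is a cis alkene with the methyl group on C7 and the cyanomethyl chain on C1. The product `C[C@@H:7]1[C@H:1](CC#N)[CH2:2][N:3]2CCC(=O)[N:8]12` carries C7 on N8 and C2 on C1; a new five-membered ring of C1, C2, N3, N8 and C7 shares the nitrogen-nitrogen bond with the old ring.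

The calculation locates an endo saddle point between these two sides. That saddle point and the minima on both sides were optimised at B3LYP-D3(BJ)/def2-SVP, and every other level named below is a single point on those structures. How high does the barrier stand at each level? What reaction energy does each level give? And by how much does each barrier differ from the one at the level of the optimisation?

The setting, unless another is named: electronic energy, B3LYP-D3(BJ)/def2-SVP, the gas phase, with a barrier measured from the separated molecules. The path from the two reactants to the endo saddle point comes out with a barrier that comes to 4.3 kcal/mol above the separated molecules, in electronic energy at B3LYP-D3(BJ)/def2-SVP in the gas phase. Of the single points, the two levels with the same functional come first, and the one gives a barrier that comes to 15.8 kcal/mol above the separated molecules, in electronic energy at B3LYP/6-31G(d)//B3LYP-D3(BJ)/def2-SVP in the gas phase. The other gives a barrier that comes to 15.8 kcal/mol above the separated molecules, in electronic energy at B3LYP/def2-SVP//B3LYP-D3(BJ)/def2-SVP in the gas phase. Next comes a barrier that comes to 8.9 kcal/mol above the separated molecules, in electronic energy at M06-2X/6-311+G(d,p)//B3LYP-D3(BJ)/def2-SVP in the gas phase. The series closes with a barrier that comes to 12.4 kcal/mol above the separated molecules, in electronic energy at ωB97X-D/def2-TZVP//B3LYP-D3(BJ)/def2-SVP in the gas phase.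

Now the reaction energies, in the same order. The optimised structures on the two sides yield a reaction energy that comes to -44.7 kcal/mol between the separate, relaxed molecules of the two sides, in electronic energy at B3LYP-D3(BJ)/def2-SVP in the gas phase. The single points then give a reaction energy that comes to -35.0 kcal/mol between the separate, relaxed molecules of the two sides, in electronic energy at B3LYP/6-31G(d)//B3LYP-D3(BJ)/def2-SVP in the gas phase. Next comes a reaction energy that comes to -35.8 kcal/mol between the separate, relaxed molecules of the two sides, in electronic energy at B3LYP/def2-SVP//B3LYP-D3(BJ)/def2-SVP in the gas phase. The series continues with a reaction energy that comes to -47.4 kcal/mol between the separate, relaxed molecules of the two sides, in electronic energy at M06-2X/6-311+G(d,p)//B3LYP-D3(BJ)/def2-SVP in the gas phase. It closes with a reaction energy that comes to -45.3 kcal/mol between the separate, relaxed molecules of the two sides, in electronic energy at ωB97X-D/def2-TZVP//B3LYP-D3(BJ)/def2-SVP in the gas phase.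

What separates each single-point barrier from the barrier at the level of the optimisation? For the opening level of the series, from B3LYP-D3(BJ)/def2-SVP to B3LYP/6-31G(d)//B3LYP-D3(BJ)/def2-SVP the barrier, counted from the separated molecules, rises by 11.5 kcal/mol; both barriers are in electronic energy in the gas phase. The dispersion term has a number of its own: at B3LYP-D3(BJ)/def2-SVP, in electronic energy, the D3(BJ) dispersion term lowers the barrier, counted from the separated molecules, by 11.5 kcal/mol. Turning to the next level, from B3LYP-D3(BJ)/def2-SVP to M06-2X/6-311+G(d,p)//B3LYP-D3(BJ)/def2-SVP the barrier, counted from the separated molecules, rises by 4.6 kcal/mol; both barriers are in electronic energy in the gas phase. For the closing level of the series, from B3LYP-D3(BJ)/def2-SVP to ωB97X-D/def2-TZVP//B3LYP-D3(BJ)/def2-SVP the barrier, counted from the separated molecules, rises by 8.1 kcal/mol; both barriers are in electronic energy in the gas phase.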